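`Fc1ccccc1[C:6]#[N+:7][O-:1].CS[CH:5]=[CH2:2]>>CS[C@@H:5]1[C:6](c2ccccc2F)=[N:7][O:1][CH2:2]1`

`CC[C:6]#[N+:7][O-:1].CS[CH:5]=[CH2:2]>>CC[C:6]1=[N:7][O:1][CH2:2][C@@H:5]1SC`

The pair shown is made of two reactions of a single class: each time, from left to right as drawn, a 1,3-dipolar cycloaddition of a nitrile oxide to an alkene.

The single change between the two structures is the group on C6: a 2-fluorophenyl ring in the 2-fluorophenyl member, an ethyl group in the ethyl member. Each left-hand side holds two separate molecules. One is the nitrile oxide, a chain of O1, N7 and C6 with a C6-N7 triple bond, a positive formal charge on N7 and a negative one on O1. The other is the alkene, with a C5-C2 double bond, a methylthio group on C5 and a terminal methylene carbon, C2. Each right-hand side holds one molecule without formal charges, with a five-membered ring of C5, C6, N7, O1 and C2. In both members two new bonds form: C6-C5 and O1-C2. C6-N7 drops to a double bond, C5-C2 drops to a single bond, and no pair of atoms loses its link. The changed group is bonded directly to C6 on both sides, so it sits on an atom whose bonds change. In the 2-fluorophenyl member the fluorine stands on the ring carbon adjacent to the one bonded to C6, three bonds from C6.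

Reaction energies are ranked with their signs, the more negative being the lower, and not ranked at 1.0 kcal/mol or less apart; only the level changes; the reaction energies stay electronic and in the gas phase; the structures of reactants and products were optimised once, at B3LYP-D3(BJ)/def2-SVP, and both levels use them; right-hand side less left-hand side, taken between the separate, relaxed molecules of the two sides: that is either member's reaction energy. At M06-2X/def2-TZVP the 2-fluorophenyl member shows a reaction energy of -44.5 kcal/mol, the ethyl member one of -43.5 kcal/mol; with a difference of 1.0 kcal/mol no lower member is named. At ωB97M-V/def2-TZVP the reaction energy of the 2-fluorophenyl member is -48.5 kcal/mol and that of the ethyl member -47.4 kcal/mol; the 2-fluorophenyl member's reaction energy is the lower of the two, by 1.1 kcal/mol. Run the ethyl member's reaction forwards and the 2-fluorophenyl member's backwards, on paper: the energy of that exchange is the ethyl member's reaction energy less the 2-fluorophenyl member's. As the level changes, the 2-fluorophenyl member's reaction energy shifts by -4.0 kcal/mol, the ethyl member's by -3.9 kcal/mol; the difference was +1.0 kcal/mol and becomes +1.1 kcal/mol: a change of 0.1 kcal/mol. The count for this class covers 865 pairs built from 961 reactions: one reaction energy shifts by 4.3 kcal/mol and a pair's difference by 0.3 kcal/mol (median sizes); in eight pairs out of ten the difference changes by 0.7 kcal/mol at most; of 595 pairs with a lower member at M06-2X/def2-TZVP, that member is still the lower at ωB97M-V/def2-TZVP in 561, the other one in none, and the call is too close in 34; this pair is one of the pairs counted for the class. If a pair is a new one of this class, estimate the difference at ωB97M-V/def2-TZVP by the one at M06-2X/def2-TZVP; eight times out of ten the two lie within 0.7 kcal/mol; in 561 of the 595 ranked pairs the lower member stays the same; for a single reaction energy the median shift is 4.3 kcal/mol: at least twice a difference's 0.3 kcal/mol; the 0.7 kcal/mol reflects how the differences scatter, not how accurate either level is. This pair: a change of 0.1 kcal/mol in the difference, within the 0.7 kcal/mol that covers eight pairs in ten; no ranking can be given at M06-2X/def2-TZVP; at ωB97M-V/def2-TZVP the 2-fluorophenyl member is the lower.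

How often such an estimate holds was counted on some computed cases of the class; for further cases it may hold less often.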